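On seeing `C/[N:1]=[C:4](N)\[C:7](N)=[CH:8]\C`, the forecaster thought of a thermal ring closure of a conjugated chain of four atoms. The chain runs from N1 through C4 and C7 to C8. N1 carries a methyl group and is drawn with a double bond to C4. C4 and C7 each carry an amino group and are joined by a single bond. C7 is drawn with a double bond to C8, which bears a methyl group and one hydrogen. In the product `C[N:1]1[C@@H:8](C)[C:7](N)=[C:4]1N` the two ends of the chain are joined, so a ring of four atoms closes. C8-N1 forms. C7-C8 drops to a single bond, C4-C7 rises to a double bond, and C4-N1 drops to a single bond. C8 becomes a stereocentre in the ring.

The forecaster reasoned that the small ring should lie above the open chain in energy. From that it inferred that the transition state would look like the ring and would come late on the path. The forecaster argued that the two amino groups, placed on the inner carbons, should stabilise the open chain and should do little for a twisted transition structure. The conjugation of the unit around N1 was expected to be given up on the way, and the forecaster thought that this would add to the cost. The two methyl groups at the chain ends were expected to add a further penalty. The forecaster concluded that the barrier should lie somewhat above that of an unsubstituted diene closure. For the new bond it guessed a distance that would lie between a finished single bond and a mere contact of the two atoms.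

The geometry comes next. In the calculation the reacting atoms form a ring of four atoms at the saddle point, and the path has a single stage. The calculation gives C8-N1 measuring 2.08 Å at the transition state, against C8-N1 measuring 1.52 Å at the product end of the path. The mode that carries the molecule over the saddle point has a single imaginary frequency of 505i cm-1.

How far have the four bonds changed there? A convention is needed for that question: by bond order is meant the Wiberg bond order in the IAO basis, by charge the IAO charge, at B3LYP-D3(BJ)/def2-SVP. The calculation finds C8-N1 with a bond order of 0.57 at the transition state, and C8-N1 has made 59% of its change in bond order. Along the former chain it gives C7-C8 with a bond order of 1.23, C4-C7 with a bond order of 1.43 and C4-N1 with a bond order of 1.21. The charges at the two ends are the next thing to ask about. For the carbon end the calculation gives C8 with a charge of -0.21 e at the reactant end of the path and C8 with a charge of -0.06 e at the transition state. For the nitrogen end it gives N1 with a charge of -0.36 e at the reactant end of the path and N1 with a charge of -0.34 e at the transition state.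

The height of the saddle point remains. As to the energies, what follows is electronic energy at ωB97M-V/def2-TZVP on geometries from B3LYP-D3(BJ)/def2-SVP in the gas phase wherever nothing else is named, with each barrier counted from the minimum at the reactant end of the path. The calculation yields a barrier of 57.6 kcal/mol in electronic energy above the minimum at the reactant end of the path at ωB97M-V/def2-TZVP//B3LYP-D3(BJ)/def2-SVP in the gas phase. Across the three functionals, on this one geometry the barrier in electronic energy above the minimum at the reactant end of the path in the gas phase comes to 56.5 kcal/mol at B3LYP-D3(BJ)/def2-SVP, 59.4 kcal/mol at M06-2X/def2-TZVP and 57.6 kcal/mol at ωB97M-V/def2-TZVP. For the closed ring relative to the open chain the calculation gives a reaction energy of 22.9 kcal/mol in electronic energy between the minima at the two ends of the path at ωB97M-V/def2-TZVP//B3LYP-D3(BJ)/def2-SVP in the gas phase.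

The guesses can now be taken one at a time. On the length of the new bond: the blind forecast of 2.05 Å for C8-N1 at the transition state came out 0.03 Å too short, which counts as a hit. On the place of the saddle point along the path: the blind forecast that the transition state would be late does not hold: the saddle point is central. On the height: the blind forecast of 40.0 kcal/mol for the barrier in electronic energy above the minimum at the reactant end of the path at ωB97M-V/def2-TZVP//B3LYP-D3(BJ)/def2-SVP in the gas phase came out 17.6 kcal/mol too low.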